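`CS[C:7]([O:2][CH2:5][C:9](OC(C)=O)=[CH2:1])=[S:6]`

The bond S6-C1 has to form and the bond O2-C5 has to break in the reaction `CS[C:7]([O:2][CH2:5][C:9](OC(C)=O)=[CH2:1])=[S:6]>>CS[C:7](=[O:2])[S:6][CH2:1][C:9](OC(C)=O)=[CH2:5]`. The step drawn here, read from left to right, is a concerted [3,3] rearrangement of an O-allylic thiono compound to the S-allylic thiolo compound. In the reactant, the carbon C7 carries three groups: a methylthio group, the doubly bonded sulfur S6 and the singly bonded oxygen O2. O2 is bonded to the methylene carbon C5, and C5 is attached to C9. C9 bears an acetoxy group and is doubly bonded to the terminal methylene carbon C1. S6 stands at one end of this chain and C1 at the other. At the saddle point the reacting atoms form a ring of six atoms, in a boat shape. O2-C5 breaks and S6-C1 forms, and S6 now links C7 to the methylene carbon C1. C7-O2 rises to a double bond, which makes C7 a carbonyl carbon, and S6-C7 drops to a single bond. C5-C9 rises to a double bond and C9-C1 drops to a single bond, which leaves C5 as the terminal methylene carbon. The geometries come from B3LYP-D3(BJ)/def2-SVP; the barriers, electronic energies in the gas phase, count from the reactant at its lowest located minimum. This step's barrier reads 29.3 kcal/mol at B3LYP/def2-SVP and 25.7 kcal/mol at B3LYP-D3(BJ)/def2-SVP, a move by -3.6 kcal/mol. The class's own record, 201 steps computed alike: a median move of -2.2 kcal/mol, eight of ten from -3.5 kcal/mol to -1.0 kcal/mol: this step lies under the lower end of that span. Take the barrier at B3LYP/def2-SVP of a next step computed alike and add the median of its class; the barrier at B3LYP-D3(BJ)/def2-SVP should lie within 1.3 kcal/mol of that: it held in eight of ten or more of these steps. This step's own barriers, 29.3 kcal/mol at B3LYP/def2-SVP and 25.7 kcal/mol at B3LYP-D3(BJ)/def2-SVP, differ by 3.6 kcal/mol; the class's median added gives a sum of 27.1 kcal/mol, 1.4 kcal/mol away: outside the allowance. The 201 steps counted include this step.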